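Groups at the reacting atoms, straight off the drawing: `CO[C:1]1=[CH:9]C[CH:4]=[CH:2]1.C[C:7]#[C:6]C#N>>CO[C:1]1=[CH:2][C@H:4]2C[C@@H:9]1[C:7](C)=[C:6]2C#N`. As drawn, from left to right, this step is a Diels-Alder reaction with an alkyne as the dienophile.

Left side, two molecules. The diene `CO[C:1]1=[CH:9]C[CH:4]=[CH:2]1` is a five-membered ring with one methylene carbon between C9 and C4. Its diene carbons run C9, C1, C2, C4, and a methoxy group sits on C1, right next to the end carbon C9. The end carbons C9 and C4 each carry one hydrogen. The alkyne `C[C:7]#[C:6]C#N` has a methyl group on C7 and a cyano group on C6, each directly on a reacting carbon. Right side, one molecule: the bicyclic product `CO[C:1]1=[CH:2][C@H:4]2C[C@@H:9]1[C:7](C)=[C:6]2C#N`. Two bonds form: C9-C7, joining the neighbour of the methoxy carbon to the methyl-bearing alkyne carbon, and C4-C6, joining the other diene end to the cyano-bearing one. The drawing shows no bond broken outright. C1-C2 rises to a double bond. C9-C1 drops to a single bond, and C2-C4 drops to a single bond. C7-C6, triple on the left, is a double bond on the right. C4 and C9 are now bridgeheads, linked through the methylene carbon, and the new six-membered ring runs C9, C7, C6, C4, C2, C1.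

All energies are electronic energies in the gas phase; both levels are run on one set of geometries, from B3LYP-D3(BJ)/def2-SVP; each reaction energy is taken between the separate, relaxed molecules of the two sides. The reaction energy of this step is -33.7 kcal/mol at M06-2X/def2-TZVP, -38.7 kcal/mol at ωB97M-V/def2-TZVP; that is a shift of -5.0 kcal/mol. Among the 393 steps counted for this class, the same change of level shifts the reaction energy by -3.6 kcal/mol in the median, by -4.7 kcal/mol to -2.4 kcal/mol in eight of ten; among those counted, this step lies under that span. For a further step of this class, take 3.6 kcal/mol off its reaction energy at M06-2X/def2-TZVP to estimate the one at ωB97M-V/def2-TZVP, give or take 1.2 kcal/mol (how far that span reaches from its median); the margin tells how well the one level can stand in for the other in this class, not how accurate either is. Applied to this step, the rule turns -33.7 kcal/mol into -37.3 kcal/mol (less 3.6 kcal/mol), against -38.7 kcal/mol at ωB97M-V/def2-TZVP, a gap of 1.4 kcal/mol, outside the margin; taken over unchanged, the value at M06-2X/def2-TZVP would lie 5.0 kcal/mol from the one at ωB97M-V/def2-TZVP.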